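Let's begin at the reactant end of the path, where every bond is still as drawn. Here is the whole reaction: `N[CH2:1][NH2:7].C[O:5][CH2:6]C>>[H]/[N:7]=[CH:1]\N.C[CH3:6].C[OH:5]`. On the left you have two partners, `N[CH2:1][NH2:7]` and `C[CH2:6][O:5]C`. Take the partner with the nitrogens. C1 carries H1 and two nitrogens, and one of those nitrogens, N7, carries H7. Now take the ether. O5 is bonded to a methyl group and to C6, the methylene carbon of an ethyl group. On the right you find three molecules. The nitrogen partner becomes `[H]/[N:7]=[CH:1]\N`, in which N7 is left with one hydrogen. C6 and its methyl group, now holding H1, make ethane, `CC`. O5 and its methyl group, now holding H7, make methanol, `CO`.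

Count the changes with me. Two bonds form: C6-H1 and O5-H7. Three bonds break: C1-H1, N7-H7 and C6-O5. And C1-N7 rises to a double bond. So H1 passes from C1 to C6, H7 passes from N7 to O5, and C6 parts from O5. You can trace the atoms round: C1, H1, C6, O5, H7 and N7 form a ring of six atoms at the transition state.

Two conventions for the numbers to come. Note that unless something else is named, an energy here is an electronic energy at B3LYP-D3(BJ)/def2-SVP in the gas phase, and a barrier is counted from the complex of the two partners. Note also that by bond order is meant the Wiberg bond order in the IAO basis, by charge the IAO charge.

Now follow the path. Take O5 and C6, the pair whose bond has to break. In the calculation, at 26% of the stretch of the path in which the bonds change the electronic energy at B3LYP-D3(BJ)/def2-SVP in the gas phase is 78.6 kcal/mol above the complex of the two partners, with C6-H1 at 1.66 Å (bond order 0.14), O5-H7 at 1.93 Å (0.06), C1-H1 at 1.10 Å (0.80), N7-H7 at 1.02 Å (0.86), C6-O5 at 2.08 Å (0.59).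

Where does the transition state lie? The transition state comes at 42% of the stretch of the path in which the bonds change, and judged by how far the bond changes have come, the transition state is early. How do C6-O5 and C6-H1 stand there? C6-O5 is further along than C6-H1 at the transition state. And the two bonds lost on the nitrogen partner, C1-H1 and N7-H7? C1-H1 is further along than N7-H7 at the transition state.

How high is that saddle point? The calculation assigns it an 83.2 kcal/mol barrier in electronic energy above the complex of the two partners at B3LYP-D3(BJ)/def2-SVP in the gas phase. Beside it stands a 90.9 kcal/mol barrier in electronic energy above the complex of the two partners at ωB97M-V/def2-TZVP//B3LYP-D3(BJ)/def2-SVP in the gas phase.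

Turn to H1, the atom that has to pass from C1 to C6. On the computed path, at 49% of the stretch of the path in which the bonds change the electronic energy at B3LYP-D3(BJ)/def2-SVP in the gas phase is 81.0 kcal/mol above the complex of the two partners, with C6-H1 at 1.30 Å (bond order 0.54), O5-H7 at 1.84 Å (0.10), C1-H1 at 1.37 Å (0.40), N7-H7 at 1.04 Å (0.79), C6-O5 at 2.22 Å (0.20). The point at 49% of that stretch is not the path's end: its energy stands 88.1 kcal/mol above the minimum at the product end of the path. For the whole step the calculation gives a -7.1 kcal/mol reaction energy in electronic energy between the minima at the two ends of the path at B3LYP-D3(BJ)/def2-SVP in the gas phase.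

Do the bonds change together or one after the other? Along the path C6-O5 changes before N7-H7, and along the path C1-H1 changes before N7-H7. And the two bonds at H7, N7-H7 and O5-H7? Along the path N7-H7 and O5-H7 change together.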